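`CC[C:6](C)=[N+:3]=[N-:9].C[C:5]#[C:1]C(F)(F)F`

Let us start with the bonds, class. C6-C1 forms and N9-C5 forms, and those are the two new bonds of this step. The partners are `CC[C:6](C)=[N+:3]=[N-:9]` and `C[C:5]#[C:1]C(F)(F)F`. In the diazo compound C6 carries an ethyl and a methyl group and is joined to N3, which bears the formal positive charge, while the terminal N9 bears the negative one. In the alkyne C1 carries the trifluoromethyl group and C5 a methyl group. Where does that leave you? With `CC[C@@:6]1(C)[N:3]=[N:9][C:5](C)=[C:1]1C(F)(F)F`, a ring of five atoms as drawn. On the way C1-C5 drops to a double bond and C6-N3 drops to a single bond. At the saddle point the reacting atoms form a ring of five atoms.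

Now you need to know where the geometries come from. The saddle point and the minima on both sides of it were optimised at B3LYP-D3(BJ)/def2-SVP in the gas phase, and every other level you will meet today is a single point on those structures. What is open, then? How high is the barrier at the geometry's own level? What does each other level make of it, and of the reaction energy? By how much does each differ from the geometry's own level?

A word on conventions before any energy: what follows is electronic energy at B3LYP-D3(BJ)/def2-SVP in the gas phase wherever nothing else is named, with each barrier counted from the complex of the two partners. For the climb to the saddle point the calculation finds an 11.6 kcal/mol barrier in electronic energy above the complex of the two partners at B3LYP-D3(BJ)/def2-SVP in the gas phase. Take away the dispersion term and change the basis set, and you have a 13.6 kcal/mol barrier in electronic energy above the complex of the two partners at B3LYP/6-31G(d)//B3LYP-D3(BJ)/def2-SVP in the gas phase. The next level in line yields an 11.5 kcal/mol barrier in electronic energy above the complex of the two partners at PBE0-D3(BJ)/def2-TZVP//B3LYP-D3(BJ)/def2-SVP in the gas phase. The fourth returns a 13.1 kcal/mol barrier in electronic energy above the complex of the two partners at ωB97M-V/def2-TZVP//B3LYP-D3(BJ)/def2-SVP in the gas phase.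

And the reaction energies? At the geometry's own level you get a reaction energy in electronic energy between the minima at the two ends of the path at B3LYP-D3(BJ)/def2-SVP in the gas phase that comes to -52.7 kcal/mol. Next comes a reaction energy in electronic energy between the minima at the two ends of the path at B3LYP/6-31G(d)//B3LYP-D3(BJ)/def2-SVP in the gas phase that comes to -51.9 kcal/mol. Then you have a reaction energy in electronic energy between the minima at the two ends of the path at PBE0-D3(BJ)/def2-TZVP//B3LYP-D3(BJ)/def2-SVP in the gas phase that comes to -58.7 kcal/mol. The list closes with a reaction energy in electronic energy between the minima at the two ends of the path at ωB97M-V/def2-TZVP//B3LYP-D3(BJ)/def2-SVP in the gas phase that comes to -58.2 kcal/mol.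

Now the shifts, in the same order of levels. Set against B3LYP-D3(BJ)/def2-SVP, B3LYP/6-31G(d)//B3LYP-D3(BJ)/def2-SVP raises the barrier, counted from the complex of the two partners, by 2.0 kcal/mol, both in electronic energy in the gas phase. Set against B3LYP-D3(BJ)/def2-SVP, PBE0-D3(BJ)/def2-TZVP//B3LYP-D3(BJ)/def2-SVP moves the barrier, counted from the complex of the two partners, by 0.1 kcal/mol, which counts as about the same, both in electronic energy in the gas phase. Set against B3LYP-D3(BJ)/def2-SVP, ωB97M-V/def2-TZVP//B3LYP-D3(BJ)/def2-SVP raises the barrier, counted from the complex of the two partners, by 1.5 kcal/mol, both in electronic energy in the gas phase.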